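Seeing `[Cl:9][C:2][Cl:4].CC(C)C(C)(C)[C:1]#[CH:7]>>CC(C)C(C)(C)[C:1]1=[CH:7][C@:2]1([Cl:9])[Cl:4]`, the forecaster thought at once of an electrophilic carbene whose empty orbital would point at the pi cloud of a triple bond. As drawn, from left to right, this step is an addition of a singlet carbene to an alkyne (a cyclopropene forms). Partner A is `[Cl:9][C:2][Cl:4]`, which bears C2, Cl4 and Cl9, and partner B is `[CH:7]#[C:1]C(C)(C)C(C)C`, which bears C1 and C7.

Let us read the drawing slowly on the board. C7 is the terminal carbon of the alkyne and still carries its hydrogen. C1 is the inner alkyne carbon, and it bears a quaternary carbon with two methyl groups and an isopropyl group. Two bonds form, C2-C7 and C2-C1. The drawn product holds a three-membered ring with a double bond in it, and both chlorines stay on one ring carbon.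

Now we follow the forecaster along. The forecaster reasoned that the two chlorine atoms would feed lone-pair density into the empty orbital and temper the carbene. It reasoned that an alkyne pi system would be a weaker nucleophile than an alkene pi system. The forecaster concluded that the step would have a real barrier, and it guessed a figure for that barrier.

Next comes the question of which end the carbene would engage. The forecaster thought that the tertiary alkyl group would shield C1. It argued that C1 would also tolerate positive character better than C7 would. The forecaster expected the carbene to attack the exposed terminal carbon C7, which was expected to carry the larger coefficient in the pi orbital. Partial positive charge should then develop on C1, where the alkyl group would stabilize it. The forecaster concluded that C2-C7 would be considerably more advanced than C2-C1 at the transition state. It guessed a distance for each of the two bonds, with C2-C7 the shorter one. The forecaster expected both distances to stay longer than the final ring bonds. It expected the triple bond to stay close to its starting state. The forecaster inferred that the transition state would be early.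

With that written up, we turn to the calculation and take things one at a time. What follows is electronic energy at M06-2X/def2-TZVP on geometries from B3LYP-D3(BJ)/def2-SVP in the gas phase wherever nothing else is named, with each barrier counted from the separated molecules. We begin with the shape of the profile: the path has a single stage. How high is the climb? We write down a 5.5 kcal/mol barrier in electronic energy above the complex of the two partners at M06-2X/def2-TZVP//B3LYP-D3(BJ)/def2-SVP in the gas phase on the left of the board. Beside it we write a 1.8 kcal/mol barrier in electronic energy above the separated molecules at M06-2X/def2-TZVP//B3LYP-D3(BJ)/def2-SVP in the gas phase. The blind forecast of 9.0 kcal/mol for the barrier in electronic energy above the separated molecules at M06-2X/def2-TZVP//B3LYP-D3(BJ)/def2-SVP in the gas phase came out 7.2 kcal/mol too high. Looking across the whole step, we note a reaction energy in electronic energy between the separate, relaxed molecules of the two sides at M06-2X/def2-TZVP//B3LYP-D3(BJ)/def2-SVP in the gas phase that comes to -71.0 kcal/mol.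

Now we go to the saddle point itself and take the two forming bonds in turn. In the optimised structure we find C2-C7 at 2.54 Å at the transition state. The forecast of 2.20 Å for C2-C7 came out 0.34 Å too short. Its neighbour on the board is C2-C1 at 2.17 Å. The forecast of 2.60 Å for C2-C1 came out 0.43 Å too long. C2-C1 at the transition state, 2.17 Å, is shorter than C2-C7, 2.54 Å. For scale we write down C2-C7 at 1.45 Å at the product end of the path and C2-C1 at 1.46 Å.

What motion carries the system over the saddle? The calculation has a single imaginary frequency of 207i cm-1. C2-C7 makes up 25% of the stretching of the two forming bonds in the imaginary mode, and C2-C1 makes up 75% of the stretching of the two forming bonds in the imaginary mode.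

How have the electrons moved by this point? One convention goes on the board for that: the charges are IAO charges and the bond orders are of Wiberg's kind, in the IAO basis, at B3LYP-D3(BJ)/def2-SVP. For the orbitals we have the HOMO of partner B at -7.2 eV at B3LYP-D3(BJ)/def2-SVP and the LUMO of partner A at -3.4 eV at B3LYP-D3(BJ)/def2-SVP. The gap from the HOMO of partner B to the LUMO of partner A at B3LYP-D3(BJ)/def2-SVP, 3.9 eV, is smaller than the gap from the HOMO of partner A to the LUMO of partner B at B3LYP-D3(BJ)/def2-SVP, 8.4 eV. Partner B has given up 0.17 e of charge at the transition state, and partner A has taken up 0.17 e of charge at the transition state.

Then we come to the bonds themselves. The bond order of C2-C7 at the transition state, 0.27, and that of C2-C1, 0.27, are about the same. For the bonds already in place we read a C7-C1 bond order of 2.56 at the transition state, with a Cl9-C2 bond order of 1.18 and a C2-Cl4 bond order of 1.18. How much of the road to the product have the forming bonds covered? C2-C7 has covered 24% of the way to its product bond order at the transition state, and C2-C1 has covered 26% of the way to its product bond order. The two forming bonds have made 25% of their change in bond order on average, with a synchronicity of 0.96 at the transition state. The blind forecast that the transition state would be early holds: the transition state is early.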